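`C[C:5]1=[CH:3][CH2:10][C:6](c2ccco2)=[CH:4][CH2:11]1`

Which bonds have to be made and broken among H10, H11, C10 and C11 in `C[C:5]1=[CH:3][CH2:10][C:6](c2ccco2)=[CH:4][CH2:11]1>>C[c:5]1[cH:3][cH:10][c:6](-c2ccco2)[cH:4][cH:11]1.[H][H]`?

As drawn, from left to right, this step is a loss of dihydrogen from a cyclohexa-1,4-diene to an arene.

H10-H11 forms. H10-C10 breaks, and C11-H11 breaks.

What is the reactant? It is a six-membered carbon ring with two double bonds, C3-C5 and C4-C6, and two methylene carbons, C10 and C11. C10 is bonded to C3 and C6, and C11 is bonded to C4 and C5.

What sits at and beside the reacting atoms? C10 and C11 each carry two hydrogens, of which H10 on C10 and H11 on C11 are the ones that leave. C5 carries a methyl group. C6 carries a furan ring, bonded through the carbon next to the furan oxygen. C3 and C4 each bear one hydrogen.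

What is new in the product? The ring of `C[c:5]1[cH:3][cH:10][c:6](-c2ccco2)[cH:4][cH:11]1` is a benzene ring, in which C10 and C11 each bear one hydrogen. H10 and H11 leave as the molecule `[H][H]`.

Gas phase, electronic energies, barriers from the reactant at its lowest located minimum; the geometries come from B3LYP-D3(BJ)/def2-SVP.

This step's barrier is 50.3 kcal/mol at B3LYP/def2-SVP and 48.1 kcal/mol at B3LYP-D3(BJ)/def2-SVP: it moves by -2.2 kcal/mol.

In its class the 117 steps computed alike have a median move of -2.3 kcal/mol; the middle eight tenths reach from -2.4 kcal/mol to -1.9 kcal/mol: this step lies inside that span.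

The class's median added to the barrier at B3LYP/def2-SVP estimates the barrier at B3LYP-D3(BJ)/def2-SVP for a next step computed alike, 0.4 kcal/mol being the allowance: eight of ten or more of the counted steps lay inside.

Left as it stands, this step's 50.3 kcal/mol at B3LYP/def2-SVP lies 2.2 kcal/mol from its barrier at B3LYP-D3(BJ)/def2-SVP; the class's median added gives a sum of 48.0 kcal/mol, 0.1 kcal/mol away: within the allowance.

The 117 steps counted include this step.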